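`C[C:8](c1cccc(Cl)c1)=[CH2:1].C[C:9](=[O:6])[O:10][OH:2]>>C[C@@:8]1(c2cccc(Cl)c2)[CH2:1][O:2]1.C[C:9]([OH:6])=[O:10]`

`C[C:8](c1c(F)c(F)c(F)c(F)c1F)=[CH2:1].C[C:9](=[O:6])[O:10][OH:2]>>C[C@:8]1(c2c(F)c(F)c(F)c(F)c2F)[CH2:1][O:2]1.C[C:9]([OH:6])=[O:10]`

The two reactions drawn here belong to one class: read from left to right, each is an epoxidation of an alkene by a peracid (the Prilezhaev reaction).

The single change between the two structures is the aryl group on C8. The 3-chlorophenyl member carries a benzene ring with one chlorine, meta to the ring carbon bonded to C8; the pentafluorophenyl member carries a benzene ring with fluorine on all five remaining positions. In each alkene, C8 is the inner carbon of the double bond and also bears a methyl group, and C1 is the methylene end. The partner in both reactions is peracetic acid: C9 bears a methyl group and the carbonyl oxygen O6, and is bonded through O10 to O2, which holds H2.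

The drawn bond changes are alike in the two reactions. O2 passes from the peracid to the alkene: C1-O2 forms, C8-O2 forms and O2-O10 breaks, and C1-C8 drops to a single bond. H2 ends up on O6: O2-H2 breaks and H2-O6 forms. In the acid part, C9-O6 drops to a single bond and O10-C9 rises to a double bond.

The changed aryl group sits directly on C8, an atom that gains a bond to oxygen. Each reaction gives an epoxide, a three-membered ring of two carbons and one oxygen, with the methyl and aryl groups on one ring carbon. The other product is acetic acid.

No structure is optimised anew for the other kind of energy: geometries and harmonic frequencies are those of B3LYP-D3(BJ)/def2-SVP; the two barriers have the same kind of zero: the separated molecules; no lower barrier is named where the two lie within 1.0 kcal/mol; the level B3LYP-D3(BJ)/def2-SVP and the gas phase apply to every barrier here; the free energies are for 298.15 K, each molecule taken as an ideal gas at 1 atm; the free energy, unlike the electronic energy, counts that two separate molecules give up free motion to reach one saddle point.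

For the 3-chlorophenyl member the barrier in electronic energy is 11.0 kcal/mol, for the pentafluorophenyl member it is 12.5 kcal/mol: the two lie 1.5 kcal/mol apart, and the 3-chlorophenyl member has the lower barrier.

In free energy, the 3-chlorophenyl member has a barrier of 21.8 kcal/mol and the pentafluorophenyl member one of 23.3 kcal/mol, a gap of 1.5 kcal/mol with the 3-chlorophenyl member as the lower.

Between electronic energy and free energy the two barriers move by +10.8 kcal/mol (the 3-chlorophenyl member) and +10.8 kcal/mol (the pentafluorophenyl member): taken as the pentafluorophenyl member's barrier less the 3-chlorophenyl member's, the gap is +1.5 kcal/mol before the change and after, the same to the tenth.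

Over 551 counted pairs, made of 404 reactions of this class, 10.9 kcal/mol is the median size of a barrier's move and 0.3 kcal/mol that of a gap's; eight of ten gaps move by 0.8 kcal/mol or less; among the 390 pairs with a called gap in electronic energy the order is the same in free energy for 361, the other way round for none and too close to call for 29; the count takes in this pair too.

For a further pair of this class, what the gap is in electronic energy serves as the estimate in free energy, and eight of ten stay within 0.8 kcal/mol of that; against a gap's 0.3 kcal/mol, a barrier's own median move is 10.9 kcal/mol: twice as much or more; what is counted is what the change of the kind of energy does to a pair's gap, not the error of the harmonic treatment.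

For this pair the gap's move is 0.0 kcal/mol: within the 0.8 kcal/mol that covers eight cases of ten; the order of the two holds, with the 3-chlorophenyl member the lower in electronic energy as in free energy.

How often such an estimate holds was counted on some computed cases of the class; for further cases it may hold less often.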